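`CC(=O)OC[C:3]1(COC(C)=O)[N:5]=[N:9][CH2:4][S:1]1`

The bonds to be broken are C4-N9 and N5-C3, in the step drawn as `CC(=O)OC[C:3]1(COC(C)=O)[N:5]=[N:9][CH2:4][S:1]1>>CC(=O)OC[C-:3](COC(C)=O)[S+:1]=[CH2:4].[N:5]#[N:9]`. The step drawn here, read from left to right, is a loss of dinitrogen from a 2,5-dihydro-1,3,4-thiadiazole to a reactive thiocarbonyl ylide, which goes on to a thiirane in the Barton-Kellogg olefination. The reactant `CC(=O)OC[C:3]1(COC(C)=O)[N:5]=[N:9][CH2:4][S:1]1` is a five-membered ring containing one sulfur, two nitrogen and two carbon atoms. Its connectivity runs from C3 to N5, through a double bond from N5 to N9, on to C4, then to S1, and from S1 back to C3. C3 bears two acetoxymethyl groups outside the ring and no hydrogen, and each of these groups is a methylene carbon joined through oxygen to an acetyl group. C4 is a ring methylene carbon with two hydrogens. S1, N5 and N9 carry no substituent. The product side consists of two separate molecules, and no atom pair that stands unbonded in the reactant is joined in either of them. One molecule is dinitrogen, `[N:5]#[N:9]`, which contains N5 and N9 and nothing else, with N9-N5 rising to a triple bond. The other is the ylide `CC(=O)OC[C-:3](COC(C)=O)[S+:1]=[CH2:4]`, an acyclic species with S1 between C3 and C4. In it, C4-S1 rises to a double bond, leaving C4 as a terminal methylene carbon bonded to S1 alone. C3 has S1 and the two methylene carbons of the acetoxymethyl groups as its three neighbours. The ylide bears a formal positive charge on S1 and a formal negative charge on C3. Reaction energies are differences between the separate, relaxed molecules of the two sides; the comparison is of electronic energies in the gas phase; the two levels differ in how the energy is computed, not in the structures: the geometries are those of B3LYP-D3(BJ)/def2-SVP. This step's reaction energy reads 3.9 kcal/mol at M06-2X/def2-TZVP and 5.5 kcal/mol at ωB97M-V/def2-TZVP; that is a shift of +1.6 kcal/mol. In this class, with 36 steps counted, shifts run from +2.2 kcal/mol to +4.1 kcal/mol in eight cases of ten, with a median of +3.4 kcal/mol; among those counted, this step lies under that span. For a further step of this class, the reaction energy at ωB97M-V/def2-TZVP is estimated as the one at M06-2X/def2-TZVP plus 3.4 kcal/mol, usually to within 1.2 kcal/mol, that span's farthest reach from its median; such a margin covers the move from one level to the other and says nothing of the error left at the second. For this step the rule yields 3.9 kcal/mol plus 3.4 kcal/mol, that is 7.3 kcal/mol; the value computed at ωB97M-V/def2-TZVP is 5.5 kcal/mol; the difference, 1.8 kcal/mol, is outside the margin; without the median shift the two values lie 1.6 kcal/mol apart: on this step the rule widens the gap.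

How often such an estimate holds was counted on some computed cases of the class; for further cases it may hold less often.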